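The question: how high is the barrier of the step `CC[CH2:1][B:6]1OCCO1.C[C:4](=[O:9])[OH:2]>>CC[CH3:1].C[C:4]([O:9][B:6]1OCCO1)=[O:2]`, and what does its transition state look like? The forecaster could see the structures, the bonds that change, the level, the medium and what was asked; it could see no number of the calculation.

The step drawn here, read from left to right, is a protonolysis of a carbon-boron bond by a carboxylic acid through a six-membered ring. Partner A is `CC[CH2:1][B:6]1OCCO1`, which bears C1 and B6, and partner B is `C[C:4](=[O:9])[OH:2]`, which bears O2, C4, H2 and O9. In partner A, B6 stands in a five-membered ring with two oxygens and two carbons, and C1 is the methylene end of a propyl chain. In partner B, C4 carries O9 as its carbonyl oxygen and O2, which bears H2. As drawn, B6-O9 and C1-H2 form, and B6-C1 and H2-O2 break; C4-O9 drops to a single bond and O2-C4 rises to a double bond. The reacting atoms B6, O9, C4, O2, H2 and C1 make up the ring of six atoms at the transition state.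

The forecaster reasoned that the saturated methylene C1 had no pi system to stabilise the negative charge that a landing proton would need. The forecaster assumed that B6-C1 was only weakly polarised. It thought that the two ring oxygens had already partly saturated B6 and that O9 would give only a mild assist. The acid was thought to be weak toward a saturated carbon. From these points the forecaster inferred a figure for the barrier and expected a late transition state. The forecaster pictured the proton largely transferred and the boron-oxygen bond advanced at that point. The forecaster expected B6-O9 near the length of a dative contact and H2-O2 stretched beyond its equilibrium value.

The optimised saddle point has a single imaginary frequency of 1227i cm-1, and the path has a single stage. Turning to that mode, of the stretching of the four forming and breaking bonds in the imaginary mode, H2-O2 makes up 52%, and of the stretching of the four forming and breaking bonds in the imaginary mode, C1-H2 makes up 46%. Along the path H2-O2 and C1-H2 change together.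

Next come the lengths of the changing bonds. The contact of boron to the carbonyl oxygen comes with B6-O9 at 1.54 Å at the transition state, and the forecast of 1.62 Å for B6-O9 is 0.08 Å longer than the calculated value and counts as a hit. At the acid end the path starts with H2-O2 at 0.99 Å at the reactant end of the path and reaches H2-O2 at 1.29 Å at the transition state. The forecast of 1.35 Å for H2-O2 is 0.06 Å longer than the calculated value and counts as a hit. The two remaining bonds stand at C1-H2 at 1.37 Å and B6-C1 at 1.83 Å.

Charges are IAO charges and bond orders are Wiberg bond orders in the IAO basis, at B3LYP-D3(BJ)/def2-SVP. How far has each bond come at the saddle point? Among the bonds to oxygen, B6-O9 has covered 68% of the way to its product bond order at the transition state, and H2-O2 has covered 50% of the way to its product bond order. For the two bonds to C1, C1-H2 has covered 38% of the way to its product bond order, and B6-C1 has covered 41% of the way to its product bond order. The four forming and breaking bonds have made 49% of their change in bond order on average. On the position of the saddle point along the path, the blind forecast that the transition state would be late does not hold: the transition state is central.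

The energy of the step is the remaining question. The level is ωB97M-V/def2-TZVP//B3LYP-D3(BJ)/def2-SVP in the gas phase and the energies are given in free energy (low modes after Grimme, 1 M), unless something else is named; a barrier is counted from the separated molecules. Distortion and interaction come next. The 49.1 kcal/mol of electronic energy to distort partner A, the 38.5 kcal/mol of electronic energy to distort partner B and the electronic interaction energy of -66.2 kcal/mol between them add up to the barrier of 21.4 kcal/mol in electronic energy above the separated molecules at B3LYP-D3(BJ)/def2-SVP in the gas phase. Across the whole step the calculation gives a reaction energy of -18.0 kcal/mol in free energy (low modes after Grimme, 1 M) between the separate, relaxed molecules of the two sides at ωB97M-V/def2-TZVP//B3LYP-D3(BJ)/def2-SVP in the gas phase. For the climb to the saddle point there stands a 36.2 kcal/mol barrier in free energy (low modes after Grimme, 1 M) above the separated molecules at ωB97M-V/def2-TZVP//B3LYP-D3(BJ)/def2-SVP in the gas phase. The blind forecast of 36.0 kcal/mol for the barrier in free energy (low modes after Grimme, 1 M) above the separated molecules at ωB97M-V/def2-TZVP//B3LYP-D3(BJ)/def2-SVP in the gas phase lies 0.2 kcal/mol under the calculated value and counts as a hit.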